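The forecaster thought first of a ring expansion. Let us put the two structures up: the reactant is `C=[C:5]1O[C@@:8]1(O)/[C:6](N)=[N:2]/N` and the product is `C=[C:5]1O[C:8](O)=[C:6](N)[N:2]1N`. In the reactant C5, C8 and an oxygen make a three-membered ring. C5 carries an exocyclic methylene group, and C8 carries a hydroxyl group and the arm that holds C6 and N2. In the product the ring has five members: the oxygen, C5, N2, C6 and C8. Between the two pictures C8-C5 breaks and N2-C5 forms. N2-C6 drops to a single bond, and C8-C6 rises to a double bond. The reacting atoms C5, C8, C6 and N2 make a ring of four at the saddle point.

Now the reasoning from the structures alone. The forecaster pictured N2 as an internal nucleophile that would close onto C5. It reasoned that the electron pair of the breaking bond would retreat onto C8. The forecaster thought the hydroxyl group and the neighbouring C6 could support that. On the cost side, the forecaster judged that breaking a carbon-carbon bond in the small ring would be expensive. It reasoned that C5 with its methylene group would make a poor electrophile. On the helping side, the forecaster expected relief from opening the small ring and from the new conjugation of the five-membered ring with its two amino groups. It thought the short tether would keep N2 close to C5. The barrier was expected to reflect both sides of that balance.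

For the geometry, the forecaster reasoned that the two bond changes are coupled, so both should be developed at the saddle point. It expected C8-C5 to be stretched and N2-C5 to be partly made. The forecaster guessed a central transition state.

We turn to what the calculation gives, geometry to begin with. The saddle point shows C8-C5 at 1.80 Å and N2-C5 at 1.99 Å at the transition state. A word on terms: by bond order is meant the Wiberg bond order in the IAO basis, by charge the IAO charge, at B3LYP-D3(BJ)/def2-SVP on the data set's geometries. The calculation gives a C8-C5 bond order of 0.44 at the transition state and an N2-C5 bond order of 0.42. On how far each has come: C8-C5 has made 55% of its change in bond order, and N2-C5 has made 37% of its change in bond order. For the pair, the two forming and breaking bonds have made 46% of their change in bond order on average. The two bonds on the other side of the four-membered ring show an N2-C6 bond order of 1.38 and a C8-C6 bond order of 1.21. For the charges the calculation gives 0.22 e on C5, -0.20 e on N2 and 0.25 e on C8.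

Now we need energies, and a convention for them: the level is B3LYP-D3/TZVP in the gas phase and the energies are given in electronic energy, unless something else is named; a barrier is counted from the reactant as the data set optimised it on its own. The saddle point and the energies, at B3LYP-D3/TZVP, come from the RGD1 data set, which assigned the saddle point to this reaction with a trained classifier and reports no path followed from it at a DFT level; ours, on the data set's geometries, are the bond orders and charges, at B3LYP-D3(BJ)/def2-SVP. The data set lists this step in the opposite direction: the side told here as the reactant is the one that it lists as the product, and the barrier told here is counted from the data set's own energies of the saddle point and of that side.

How high is the saddle point? The calculation gives a barrier in electronic energy at B3LYP-D3/TZVP in the gas phase (above the reactant as the data set optimised it on its own) that comes to 52.9 kcal/mol. Between the two sides it gives a reaction energy of -9.2 kcal/mol in electronic energy at B3LYP-D3/TZVP in the gas phase (between the molecules of the two sides, each as the data set optimised it on its own). For the way back it gives a 62.1 kcal/mol reverse barrier in electronic energy at B3LYP-D3/TZVP in the gas phase (above the product as the data set optimised it on its own).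

We go through the items one by one. On the barrier: the blind forecast of 28.0 kcal/mol for the barrier in electronic energy at B3LYP-D3/TZVP in the gas phase (above the reactant as the data set optimised it on its own) came out 24.9 kcal/mol too low. On the breaking bond: the blind forecast of 1.98 Å for C8-C5 at the transition state came out 0.18 Å too long. On the forming bond: the forecast of 2.15 Å for N2-C5 came out 0.16 Å too long. On the position of the saddle point: the blind forecast that the transition state would be central holds: this is a central transition state.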